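I begin with what is drawn. The reaction is `COC(=O)[N-:3][N+:1](C)=[CH2:8].CO/[CH:2]=[CH:7]/C>>COC(=O)[N:3]1[N:1](C)[CH2:8][C@@H:7](C)[C@@H:2]1OC`.

As drawn, from left to right, this step is a 1,3-dipolar cycloaddition of an azomethine imine to an alkene.

I take the left partner atom by atom. N3 carries the formal negative charge and the ester group. N1 carries the formal positive charge and a methyl group. N1 is double-bonded to C8, a methylene end. N3 and N1 are joined directly, so the three atoms C8, N1 and N3 form a chain.

Now the right partner. C2 bears the methoxy group. C7 bears a methyl group. C2 and C7 are joined by the double bond.

Next I read off what must change. Two bonds form. C8-C7 forms, joining the methylene end to the methyl-bearing carbon. N3-C2 forms, joining the nitrogen with the ester group to the methoxy-bearing carbon. C8-N1 drops to a single bond. C7-C2 drops to a single bond. The product as drawn holds a five-membered ring. The methoxy group stays on C2 and the methyl group stays on C7. The transition state on this path is exo. Endo and exo go by the alkene's methyl group here, and not by its ether group.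

I fix my terms now: energies are given in electronic energy at B3LYP-D3(BJ)/def2-SVP in the gas phase and a barrier is counted from the complex of the two partners, unless something else is named. Also, bond orders are Wiberg bond orders in the IAO basis.

I keep my eye on C8-C7 and N3-C2. 1% of the way along the stretch of the path in which the bonds change, the electronic energy at B3LYP-D3(BJ)/def2-SVP in the gas phase lies 1.9 kcal/mol above the complex of the two partners; C8-C7 measures 2.80 Å (bond order 0.06), N3-C2 measures 2.71 Å (0.05).

Where does the transition state lie? The transition state is reached at 35% of the stretch of the path in which the bonds change.

I want the height of that point. The climb comes out as a barrier of 6.6 kcal/mol at B3LYP-D3(BJ)/def2-SVP in the gas phase, in electronic energy, above the complex of the two partners. Beside it stands a barrier of 9.0 kcal/mol at ωB97M-V/def2-TZVP//B3LYP-D3(BJ)/def2-SVP in the gas phase, in electronic energy, above the complex of the two partners.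

Which of the two new bonds has come further at the transition state? At the transition state, C8-C7 is further along than N3-C2.

Do C8-C7 and N3-C2 change together, or one after the other? Along the path C8-C7 changes before N3-C2.

I note the mark for each bond. C8-C7 reaches half of its change at 42% of the stretch of the path in which the bonds change, and N3-C2 reaches half of its change at 63% of that stretch. The path runs in one stage.

I go on along the path and return to C8 and C7, and to N3 and C2. 49% of the way along the stretch of the path in which the bonds change, the electronic energy at B3LYP-D3(BJ)/def2-SVP in the gas phase lies 3.5 kcal/mol above the complex of the two partners; C8-C7 measures 1.92 Å (bond order 0.63), N3-C2 measures 2.31 Å (0.34).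

From the point at 49% of that stretch the energy has 50.4 kcal/mol yet to fall to the minimum at the product end of the path. The calculation gives a reaction energy of -46.9 kcal/mol at B3LYP-D3(BJ)/def2-SVP in the gas phase, in electronic energy, between the minima at the two ends of the path.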